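`N[C:1](O)=[O:8].C/[CH:5]=[CH:6]\N`

A ring of four reacting atoms, C1, O8, C6 and C5, stands at the saddle point of the reaction `N[C:1](O)=[O:8].C/[CH:5]=[CH:6]\N>>C[C@H:5]1[C@@:1](N)(O)[O:8][C@H:6]1N`. The class of this step gathers steps that start from two molecules, drawn from a public data set and recomputed at one level, in each of which, as here, a carbon-carbon bond forms, a carbon-oxygen bond forms, a carbon-carbon double bond becomes a single bond and a carbon-oxygen double bond becomes a single bond. Of a structure only the changing bonds, and which of them have an atom in common, decide on membership; 10 non-hydrogen atoms is the largest member's size. One molecule, `N[C:1](O)=[O:8]`, is carbamic acid: its carbonyl carbon C1 carries an amino group and a hydroxyl group beside the double bond to the carbonyl oxygen O8. The other, `C/[CH:5]=[CH:6]\N`, is an enamine whose double bond joins C5 and C6. C5 carries a methyl group and one hydrogen, C6 carries an amino group and one hydrogen, and as drawn the methyl and amino groups stand cis across the double bond. Two bonds form between the molecules: C5-C1 forms, joining the carbonyl carbon to the methyl-bearing alkene carbon, and C6-O8 forms, joining the carbonyl oxygen to the amino-bearing alkene carbon. In the same step C6-C5 drops to a single bond and C1-O8 drops to a single bond. The product is an oxetane, with O8 as its ring oxygen. C1, now saturated, bears the amino and hydroxyl groups beside its two ring bonds, C5 bears the methyl group and C6 the amino group, and each of these three carbons is a stereocentre as drawn. In this class two molecules meet at the saddle point; level, geometries and harmonic frequencies: B3LYP-D3(BJ)/def2-SVP; ideal gases, 298.15 K, 1 atm each; barriers count from the separated molecules. To reach a free energy of activation the electronic barrier is corrected for zero-point energy, for thermal enthalpy and, through minus the temperature times its change, for entropy. The electronic barrier of this step, 41.7 kcal/mol, becomes 56.8 kcal/mol in free energy: the correction amounts to +15.1 kcal/mol. The entropy term alone comes to +14.9 kcal/mol: at the saddle point two molecules move as one unit, and free motion has turned into vibration. 181 steps counted for the class: a median correction of +13.7 kcal/mol, four in five between +12.1 kcal/mol and +15.3 kcal/mol; this step's correction lies inside that range. With only the electronic barrier of a further step in hand: add 13.7 kcal/mol, keep 1.6 kcal/mol as margin; at least four of five counted steps lay inside. Checked on this step itself: 55.4 kcal/mol from the rule, 56.8 kcal/mol from the calculation, a distance of 1.4 kcal/mol, inside the margin.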